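`C[C:1](=O)[CH:2](C)C.N[N:6]=[CH2:9]`

A methyl group and an isopropyl group sit on the carbonyl carbon C1 of the ketone, and an amino group sits on N6 of the hydrazone of formaldehyde, in the reaction `C[C:1](=O)[CH:2](C)C.N[N:6]=[CH2:9]>>C[C:1](=O)[N:6](N)[CH2:9][CH:2](C)C`. The bonds that change in this step: a carbon-carbon bond forms, a carbon-nitrogen bond forms, a carbon-carbon bond breaks and a carbon-nitrogen double bond becomes a single bond; the members of its class, steps that start from two molecules, drawn from a public data set and recomputed here, share this pattern. In the steps of one class the same bonds change and the same ones share an atom; the members have at most 10 non-hydrogen atoms.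

C2 is the central carbon of the isopropyl group, bearing one hydrogen and two methyl groups. C9 is the methylene end of the hydrazone, bearing two hydrogens and double-bonded to N6. Each molecule contributes a pair of bonded atoms to the change: C1 and C2 from the ketone, N6 and C9 from the hydrazone. C2-C1 breaks, and the isopropyl group leaves the carbonyl carbon. C2-C9 forms, and the isopropyl group is then attached at the methylene end. C1-N6 forms, and the acetyl group, made up of C1, its oxygen and its methyl group, is attached at N6. C9-N6 drops to a single bond. At the saddle point the reacting atoms form a ring of four atoms, in the sequence C1, C2, C9, N6. In the product, N6 bears the acetyl group, the amino group and C9, and C9 with C2 makes up an isobutyl group on N6.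

Electronic energies in the gas phase, barriers from the separated molecules; both levels on geometries from B3LYP-D3(BJ)/def2-SVP. This step's barrier is 72.0 kcal/mol at M06-2X/def2-TZVP and 73.0 kcal/mol at ωB97M-V/def2-TZVP: it moves by +1.0 kcal/mol. In its class, 44 steps computed alike, the same change comes to +0.6 kcal/mol in the median and to between -0.8 kcal/mol and +1.2 kcal/mol in eight of ten: this step lies inside that span. A median move of +0.6 kcal/mol is less than the scatter around it: the allowance counts for more than the median; for a next step computed alike expect the barrier at ωB97M-V/def2-TZVP within 1.4 kcal/mol of its barrier at M06-2X/def2-TZVP plus the class's median: the sum lay that near in eight of ten or more of the steps counted. If nothing is added, this step's barrier at M06-2X/def2-TZVP is 1.0 kcal/mol off the one at ωB97M-V/def2-TZVP; the class's median added gives a sum of 72.6 kcal/mol, 0.4 kcal/mol away: within the allowance. The 44 steps counted include this step.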